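`CN1[CH2:9][C:8](c2ccc([N+](=O)[O-])cc2)=[C:4](C)[CH2:3]1>>Cn1[cH:9][c:8](-c2ccc([N+](=O)[O-])cc2)[c:4](C)[cH:3]1.[H][H]`

`CN1[CH2:9][C:8](OC(F)(F)F)=[C:4](C)[CH2:3]1>>Cn1[cH:9][c:8](OC(F)(F)F)[c:4](C)[cH:3]1.[H][H]`

Taken from left to right as drawn, the one reaction is a loss of dihydrogen from a five-membered ring (a 1,4-elimination across the ring) and so is the other.

The single change between the two structures is the group on C8: the 4-nitrophenyl member has a 4-nitrophenyl ring there, joined through one of its ring carbons, and the trifluoromethoxy member has a trifluoromethoxy group, joined through its oxygen. On the left-hand side of each reaction stands one molecule, a five-membered ring of one nitrogen and four carbons, with a double bond between C8 and C4, and with C9 and C3, the two carbons bonded to the nitrogen, each carrying two hydrogens. On the right-hand side stand two molecules: a pyrrole ring with the same group on C8, and a hydrogen molecule. The right-hand side has one bond that the left-hand side lacks, H9-H3, between one hydrogen from C9 and one from C3. The bonds H9-C9 and C3-H3 are gone. Inside the ring, C9-C8 and C4-C3 rise to double bonds and C8-C4 drops to a single bond. On both sides of each reaction the changed group sits directly on C8, an atom whose ring bonds change. C8 is next to C9, the carbon that has lost H9, and two bonds from C3, which has lost H3. In the 4-nitrophenyl member the nitro group lies further off, at the ring position opposite the bond to C8; in the trifluoromethoxy member the three fluorines lie further off, on the carbon beyond the oxygen.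

Both reaction energies are defined alike: the difference between the separate, relaxed molecules of the two sides, with the left-hand side subtracted; a difference of 1.0 kcal/mol or less is too close to call; above that, the lower reaction energy is the more negative or less positive one; neither kind of energy has structures of its own: structures and harmonic frequencies are those of B3LYP-D3(BJ)/def2-SVP; the four reaction energies are computed at B3LYP-D3(BJ)/def2-SVP for the gas phase; the conditions behind a free energy are an ideal gas at 1 atm for each molecule, and 298.15 K; one molecule ends as two in both reactions: translation and rotation are gained at the cost of vibration, a gain of entropy that the free energy counts and the electronic energy does not.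

For the reaction energy in electronic energy the calculation returns 5.0 kcal/mol for the 4-nitrophenyl member and 7.4 kcal/mol for the trifluoromethoxy member: a difference of 2.4 kcal/mol, and the 4-nitrophenyl member lies lower.

In free energy the 4-nitrophenyl member shows a reaction energy of -9.7 kcal/mol, the trifluoromethoxy member one of -7.8 kcal/mol, so that the 4-nitrophenyl member lies 1.9 kcal/mol lower.

The difference, the trifluoromethoxy member's reaction energy less the 4-nitrophenyl member's, is itself a reaction energy: that of a formal exchange, the trifluoromethoxy member's reaction run forwards and the 4-nitrophenyl member's run backwards.

The 4-nitrophenyl member's reaction energy shifts by -14.7 kcal/mol between electronic energy and free energy; the trifluoromethoxy member's shifts by -15.2 kcal/mol; that takes the difference from +2.4 kcal/mol to +1.9 kcal/mol: a change of 0.5 kcal/mol.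

Within the class (213 counted pairs from 178 reactions), the median shift of a reaction energy is 14.7 kcal/mol in size, the median change of a difference 0.2 kcal/mol; eight in ten differences change by 0.4 kcal/mol or less; of 88 pairs with a lower member in electronic energy, that member is still the lower in free energy in 74, the other one in none, and the call is too close in 14; this pair is part of that count.

Looking ahead to the next pair of this class, the difference in electronic energy is kept as the estimate in free energy, with 0.4 kcal/mol either way covering eight cases out of ten; the lower member stays the lower in 74 of 88 pairs that can be ranked; for a single reaction energy the median shift is 14.7 kcal/mol, two times the difference's 0.2 kcal/mol or more; whether the harmonic treatment is right in itself, these counts do not say.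

In this pair the difference changes by 0.5 kcal/mol, outside the rule's 0.4 kcal/mol; in electronic energy as in free energy, the lower reaction energy belongs to the 4-nitrophenyl member.

How often such an estimate holds was counted on some computed cases of the class; for further cases it may hold less often.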